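Student: For `C[C:2]#[CH:1].N#CC[S:4][OH:8]>>C/[CH:2]=[CH:1]/[S@@:4](CC#N)=[O:8]`, which number should I call "the barrier"?

Tutor: Begin with the bonds that have to change. C2-H8 and C1-S4 form, and O8-H8 breaks. H8 therefore passes from O8 to C2, and S4 becomes attached to C1. C2-C1 is drawn triple on the left and double on the right, and S4-O8 goes from single to double. The methyl group stays on C2, and the cyano group stays on the carbon attached to S4. The step drawn here, read from left to right, is a syn addition of a sulfenic acid to an alkyne over five centres, giving the vinyl sulfoxide.

Now let us put the open points as questions. How high does the saddle point of this step stand? Which kind of energy are we quoting? From which starting point are we counting? A barrier is the height of one saddle point over a chosen reference, and each choice gets its own number, so we take the choices one at a time.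

We need one convention before any energy: the setting, unless another is named: electronic energy, ωB97M-V/def2-TZVP//B3LYP-D3(BJ)/def2-SVP, the gas phase, with a barrier measured from the separated molecules. In that setting the calculation arrives at a barrier of 19.3 kcal/mol above the separated molecules, in electronic energy at ωB97M-V/def2-TZVP//B3LYP-D3(BJ)/def2-SVP in the gas phase.

Next we go through the kinds of energy in turn. With zero-point energy included, the step has a barrier of 17.9 kcal/mol above the separated molecules, in electronic energy with zero-point energy at ωB97M-V/def2-TZVP//B3LYP-D3(BJ)/def2-SVP in the gas phase. Enthalpy comes next, and there the saddle point stands at a barrier of 17.3 kcal/mol above the separated molecules, in enthalpy at ωB97M-V/def2-TZVP//B3LYP-D3(BJ)/def2-SVP in the gas phase.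

The free energy of activation is the difference in free energy between the saddle point and the starting point of the count, with enthalpy and entropy at a given temperature both inside it. The harmonic treatment of that quantity yields a barrier of 28.8 kcal/mol above the separated molecules, in free energy (harmonic, 1 atm) at ωB97M-V/def2-TZVP//B3LYP-D3(BJ)/def2-SVP in the gas phase. Treating the low modes after Grimme brings us to a barrier of 29.3 kcal/mol above the separated molecules, in free energy (low modes after Grimme, 1 atm) at ωB97M-V/def2-TZVP//B3LYP-D3(BJ)/def2-SVP in the gas phase.

The standard state is the last choice on this list. On the concentration-based standard state, the harmonic treatment has a barrier of 26.9 kcal/mol above the separated molecules, in free energy (harmonic, 1 M) at ωB97M-V/def2-TZVP//B3LYP-D3(BJ)/def2-SVP in the gas phase. The Grimme treatment on that standard state has a barrier of 27.4 kcal/mol above the separated molecules, in free energy (low modes after Grimme, 1 M) at ωB97M-V/def2-TZVP//B3LYP-D3(BJ)/def2-SVP in the gas phase.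

Now for the starting point of the count. Two partners can be counted from the separated molecules, or from the complex that they form at the reactant end of the path. Taking that complex as the zero, the step has a barrier of 26.5 kcal/mol above the complex of the two partners, in electronic energy at ωB97M-V/def2-TZVP//B3LYP-D3(BJ)/def2-SVP in the gas phase. The same zero in the Grimme treatment has a barrier of 25.5 kcal/mol above the complex of the two partners, in free energy (low modes after Grimme, 1 atm) at ωB97M-V/def2-TZVP//B3LYP-D3(BJ)/def2-SVP in the gas phase.

How far apart do the two zeros lie? Counted from the complex of the two partners the barrier in electronic energy at B3LYP-D3(BJ)/def2-SVP in the gas phase is 9.9 kcal/mol higher than counted from the separated molecules. Keep basis-set superposition in mind: with a double-zeta basis, partners that sit close use each other's basis functions, so the complex and the saddle point both come out a few kcal/mol too low relative to the separated molecules.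

Where does the step lead? It ends at the vinyl sulfoxide `C/C=C/[S@](=O)CC#N`. The path has a reaction energy of -14.0 kcal/mol between the minima at the two ends of the path, in electronic energy at B3LYP-D3(BJ)/def2-SVP in the gas phase. The step shows a reaction energy of -20.5 kcal/mol between the minima at the two ends of the path, in electronic energy at ωB97M-V/def2-TZVP//B3LYP-D3(BJ)/def2-SVP in the gas phase.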